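Before anything else I check which groups sit at the reacting atoms in this drawing: `F[C:8]F.FC(F)(F)[C:4]1=[CH:6]CCCC1>>FC(F)(F)[C@:4]12CCCC[C@H:6]1[C:8]2(F)F`. The step drawn here, read from left to right, is an addition of a singlet carbene to an alkene (cyclopropanation). The left side has two molecules. One is difluorocarbene, where C8 carries two fluorine atoms and nothing else. The other is a cyclohexene, a six-membered carbon ring with its one double bond between C4 and C6. C4 carries a trifluoromethyl group and no hydrogen, while C6 carries one hydrogen. Each of these two alkene carbons also has a methylene group of the ring as a neighbour, and two further methylene groups complete the ring. The right side is a single bicyclic molecule, in which a three-membered ring shares an edge with a six-membered ring. Two bonds are new there: C8-C4 forms and C8-C6 forms. No bond is gone: C4-C6 drops to a single bond and is the edge shared by the two rings. In the product, C4 is bonded to four carbons: C6, C8, the trifluoromethyl carbon and a ring methylene carbon. C6 is bonded to C4, C8, a ring methylene carbon and its hydrogen. Both are drawn with defined stereochemistry. Both levels are run on one set of geometries, from B3LYP-D3(BJ)/def2-SVP; all energies are electronic energies in the gas phase; a reaction energy is the difference between the separate, relaxed molecules of the two sides. The reaction energy of this step is -52.6 kcal/mol at B3LYP-D3(BJ)/def2-SVP, -41.8 kcal/mol at B3LYP-D3(BJ)/def2-TZVP; that is a shift of +10.8 kcal/mol. Over 134 counted steps of this class, the shift has its median at +9.4 kcal/mol; +8.7 kcal/mol to +10.1 kcal/mol holds eight of ten; this step is among those counted and lies over that span. On a further step of the class, add 9.4 kcal/mol to the value at B3LYP-D3(BJ)/def2-SVP, and the result estimates its reaction energy at B3LYP-D3(BJ)/def2-TZVP, usually to within 0.7 kcal/mol (how far the span above reaches from its median); what the margin covers is the shift's spread among the counted steps, not the error of either level. On this step: -52.6 kcal/mol plus 9.4 kcal/mol gives -43.2 kcal/mol, where B3LYP-D3(BJ)/def2-TZVP gives -41.8 kcal/mol; 1.4 kcal/mol apart, outside the margin.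

How often such an estimate holds was counted on some computed cases of the class; for further cases it may hold less often.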